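In `Cl[C:8]([CH:9]=[C:5]=[O:1])=[O:7].Fc1ccc([C:2]#[CH:4])cc1>>Fc1ccc(-[c:2]2[c:5](=[O:1])[cH:9][c:8](Cl)[o:7][cH:4]2)cc1`, a chlorine atom and the doubly bonded oxygen O7 sit on the acyl carbon C8, and the neighbouring carbon C9 carries one hydrogen and is doubly bonded to the ketene carbon C5, which is in turn doubly bonded to O1. As drawn, from left to right, this step is a [4+2] cycloaddition of an alpha-oxoketene with an alkyne to a 4H-pyran-4-one. The first molecule, `[O:1]=[C:5]=[CH:9][C:8](=[O:7])Cl`, offers a chain of four atoms, O7, C8, C9 and C5, with O7 and C5 at its two ends. The second, `[CH:4]#[C:2]c1ccc(F)cc1`, is a terminal alkyne: C4 carries a hydrogen, and C2 carries a para-fluorophenyl group. The chlorine atom on C8 and the fluorine atom on the aryl ring stand on no bond that changes.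

Two bonds form, both between the molecules. O7-C4 joins the oxygen end of the chain to the hydrogen-bearing alkyne carbon, and C5-C2 joins the ketene carbon to the aryl-bearing alkyne carbon. Within the chain, in the same step, O7-C8 drops to a single bond, C8-C9 rises to a double bond, and C9-C5 drops to a single bond. C4-C2, a triple bond as drawn, becomes a double bond. What is new in `[O:1]=[c:5]1[cH:9][c:8](Cl)[o:7][cH:4][c:2]1-c1ccc(F)cc1` is a six-membered ring with one oxygen, O7, among its atoms; C5 now bears O1 as a ring carbonyl, and C2 beside it bears the para-fluorophenyl group.

Barriers from the separated molecules, in electronic energy, in the gas phase, on geometries optimised at B3LYP-D3(BJ)/def2-SVP. This step's barrier reads 20.3 kcal/mol at B3LYP-D3(BJ)/def2-SVP and 27.4 kcal/mol at ωB97M-V/def2-TZVP, a move by +7.1 kcal/mol. Over 127 steps of the class, computed alike, that change has a median of +7.4 kcal/mol; its middle eight tenths run from +6.1 kcal/mol to +8.2 kcal/mol: this step lies inside that span. What to allow for on a next step of this class computed alike: 1.3 kcal/mol around the barrier at B3LYP-D3(BJ)/def2-SVP with the class's median added, as in eight of ten or more of these steps. For this step too the sum came within the allowance: 27.7 kcal/mol, 0.3 kcal/mol from its barrier at ωB97M-V/def2-TZVP; without the median added the miss is 7.1 kcal/mol; this step is itself among the 127 steps counted.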